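The forecaster thought first of the two molecules as a four-atom unit and a two-atom unit. The drawing behind that thought is `C[C:6](=[O:2])[C:8](c1ccncc1)=[C:10]=[O:3].CO[C:1]#[CH:5]>>CO[c:1]1[o:2][c:6](C)[c:8](-c2ccncc2)[c:10](=[O:3])[cH:5]1`. The step drawn here, read from left to right, is a [4+2] cycloaddition of an alpha-oxoketene with an alkyne to a 4H-pyran-4-one. Partner A is `C[C:6](=[O:2])[C:8](=[C:10]=[O:3])c1ccncc1`, which bears O2, O3, C6, C8 and C10, and partner B is `[CH:5]#[C:1]OC`, which bears C1 and C5.

In partner A a chain runs from O2 through C6 and C8 to C10. C6 bears a methyl group and C8 bears a pyridyl group, while C10 is doubly bonded to O3 as well as to C8. In partner B a triple bond joins C1 and C5; C1 bears the methoxy group and C5 bears a hydrogen. Two bonds form, O2-C1 and C10-C5. The product carries a six-membered ring with one oxygen in it, and the methyl and pyridyl groups stay on their carbons.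

The forecaster reasoned that C10 would be the electrophilic centre of the chain, with one carbonyl cumulated on it and a second conjugated through C8. It reasoned that the methoxy group would push electron density onto C5. The forecaster expected C5 to attack C10 and O2 to reach C1 only afterwards. The C10-C5 distance should therefore be well advanced at the transition state, and the O2-C1 distance should stay long. The forecaster expected the barrier to be brought down by the match of a low-lying acceptor orbital on the ketene with a high-lying donor orbital on the alkyne. It expected the distortion of the linear alkyne and the bending of the ketene to be paid for against this. The forecaster concluded on a single figure for that barrier, counted from the separated molecules. The forecaster inferred an early transition state because it expected a strongly exothermic step and long bond distances.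

The optimised saddle point has a single imaginary frequency of 244i cm-1. The contact between the alkyne end and the ketene carbon appears as C10-C5 at 2.13 Å at the transition state. The forecast of 2.15 Å for C10-C5 is 0.02 Å longer than the calculated value and counts as a hit. Next comes C10-C5 at 1.45 Å at the product end of the path. The other new bond appears as O2-C1 at 2.64 Å at the transition state. The forecast of 2.75 Å for O2-C1 is 0.11 Å longer than the calculated value and counts as a hit. Its closed form has O2-C1 at 1.34 Å at the product end of the path.

As a scale for the bonds, the bond orders are of Wiberg's kind, in the IAO basis and the charges are IAO charges, at B3LYP-D3(BJ)/def2-SVP. The bond order of C10-C5 at the transition state, 0.29, is larger than that of O2-C1, 0.02. Within the chain of partner A stand O2-C6 with a bond order of 1.70 at the transition state, C6-C8 with a bond order of 1.12 and C8-C10 with a bond order of 1.41. The triple bond of partner B appears as C1-C5 with a bond order of 2.42. In terms of progress, C10-C5 has covered 26% of the way to its product bond order, and O2-C1 has covered 2% of the way to its product bond order. On average the two forming bonds stand at 14% of their change in bond order. On the position of the saddle point along the path, the blind forecast that the transition state would be early holds: the transition state is early. The path has a single stage. Along the path O2-C1 lags behind C10-C5. Across the saddle point, C10-C5 makes up 94% of the stretching of the two forming bonds in the imaginary mode, while O2-C1 makes up 6% of the stretching of the two forming bonds in the imaginary mode.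

Electrons pass between the two molecules as well. Partner A has taken up 0.22 e of charge at the transition state, and partner B has given up 0.22 e of charge at the transition state. At the methoxy-bearing carbon the calculation sets a charge of 0.16 e on C1 at the reactant end of the path beside a charge of 0.27 e on C1 at the transition state.

That leaves the energy of the step. For this, unless something else is named, an energy here is an electronic energy at ωB97M-V/def2-TZVP on geometries from B3LYP-D3(BJ)/def2-SVP in the gas phase, and a barrier is counted from the separated molecules. Between the two sides lies a reaction energy in electronic energy between the separate, relaxed molecules of the two sides at ωB97M-V/def2-TZVP//B3LYP-D3(BJ)/def2-SVP in the gas phase that comes to -73.4 kcal/mol. Continuum surroundings enter through two further comparisons. Going from the gas phase to the SMD (solvation model based on density) continuum model of acetonitrile at B3LYP-D3(BJ)/def2-SVP, in electronic energy, raises the barrier, counted from the separated molecules, by 2.8 kcal/mol. In the parallel comparison, going from the gas phase to the SMD (solvation model based on density) continuum model of toluene at B3LYP-D3(BJ)/def2-SVP, in electronic energy, raises the barrier, counted from the separated molecules, by 1.6 kcal/mol. The barrier itself remains, across five methods. Keeping the structures of the saddle point and of the minima on both sides as B3LYP-D3(BJ)/def2-SVP gave them, the barrier in electronic energy above the separated molecules in the gas phase is 5.3 kcal/mol at B3LYP-D3(BJ)/def2-SVP, 7.7 kcal/mol at M06-2X/6-31G(d), 11.5 kcal/mol at M06-2X/def2-TZVP, 7.4 kcal/mol at PBE0-D3(BJ)/def2-TZVP and 10.6 kcal/mol at ωB97M-V/def2-TZVP. The blind forecast of 12.0 kcal/mol for the barrier in electronic energy above the separated molecules at ωB97M-V/def2-TZVP//B3LYP-D3(BJ)/def2-SVP in the gas phase lies 1.4 kcal/mol over the calculated value and counts as a hit.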